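`C[C:1](C)=[S+:6][O-:2].CC[C:9](C(=O)OC)=[CH2:8]`

The bonds to make are C1-C8 and O2-C9, labels as in `C[C:1](C)=[S+:6][O-:2].CC[C:9](C(=O)OC)=[CH2:8]>>CC[C@:9]1(C(=O)OC)[O:2][S:6][C:1](C)(C)[CH2:8]1`. C1-S6 drops to a single bond, and C8-C9 drops to a single bond. As drawn, from left to right, this step is a 1,3-dipolar cycloaddition of a sulfine (a thiocarbonyl oxide) to an alkene.

Reading the drawn structures for my own reference: on the left, C1 carries two methyl groups and is double-bonded to S6, which bears a positive charge, and O2 on S6 bears a negative charge. In the other molecule C8 is a methylene end, and C9 carries an ethyl group and the ester group. On the right both formal charges are gone, and a ring of five atoms stands, running C9, O2, S6, C1, C8 and back to C9. The ethyl and ester groups are still attached to C9.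

The saddle point is exo, with the ester carbonyl group s-cis to the reacting C8-C9 double bond, and there the reacting atoms form a ring of five atoms. It and the minima on both sides were optimised at B3LYP-D3(BJ)/def2-SVP in gas phase; every other level in these notes is a single point on those geometries. Open questions: how high is the barrier at the level of the geometry, how far does that number differ from level to level, and how large is the reaction energy at each level? Convention for everything below: the level is B3LYP-D3(BJ)/def2-SVP in the gas phase and the energies are given in electronic energy, unless something else is named; a barrier is counted from the separated molecules.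

Shifts come first, taken functional by functional, each counted from the geometry's own level. Going from B3LYP-D3(BJ)/def2-SVP to B3LYP/6-31G(d)//B3LYP-D3(BJ)/def2-SVP, in electronic energy in the gas phase, raises the barrier, counted from the separated molecules, by 11.5 kcal/mol. On the same basis set, going from B3LYP-D3(BJ)/def2-SVP to B3LYP-D3(BJ)/6-31G(d)//B3LYP-D3(BJ)/def2-SVP, in electronic energy in the gas phase, moves the barrier, counted from the separated molecules, by 0.6 kcal/mol, which counts as about the same. With that basis set once again, going from B3LYP-D3(BJ)/def2-SVP to M06-2X/6-31G(d)//B3LYP-D3(BJ)/def2-SVP, in electronic energy in the gas phase, raises the barrier, counted from the separated molecules, by 3.7 kcal/mol. Next in line, going from B3LYP-D3(BJ)/def2-SVP to ωB97X-D/6-311+G(d,p)//B3LYP-D3(BJ)/def2-SVP, in electronic energy in the gas phase, raises the barrier, counted from the separated molecules, by 8.3 kcal/mol. For the final level, going from B3LYP-D3(BJ)/def2-SVP to ωB97X-D/def2-TZVP//B3LYP-D3(BJ)/def2-SVP, in electronic energy in the gas phase, raises the barrier, counted from the separated molecules, by 14.4 kcal/mol.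

Now the barriers themselves, in that same sequence, with the geometry's own level at the head. For this one saddle point, keeping the structures of the saddle point and of the minima on both sides as B3LYP-D3(BJ)/def2-SVP gave them, the barrier in electronic energy above the separated molecules in the gas phase is 7.1 kcal/mol at B3LYP-D3(BJ)/def2-SVP, 18.7 kcal/mol at B3LYP/6-31G(d), 7.7 kcal/mol at B3LYP-D3(BJ)/6-31G(d), 10.8 kcal/mol at M06-2X/6-31G(d), 15.5 kcal/mol at ωB97X-D/6-311+G(d,p) and 21.5 kcal/mol at ωB97X-D/def2-TZVP.

Last question: how large is the reaction energy, taking `CC(C)=[S+][O-]` and `C=C(CC)C(=O)OC` on one side and `CC[C@@]1(C(=O)OC)CC(C)(C)SO1` on the other? Starting from the geometry's own level, the step has a reaction energy of -38.2 kcal/mol in electronic energy between the separate, relaxed molecules of the two sides at B3LYP-D3(BJ)/def2-SVP in the gas phase. Next comes a reaction energy of -26.9 kcal/mol in electronic energy between the separate, relaxed molecules of the two sides at B3LYP/6-31G(d)//B3LYP-D3(BJ)/def2-SVP in the gas phase. Then comes a reaction energy of -36.9 kcal/mol in electronic energy between the separate, relaxed molecules of the two sides at B3LYP-D3(BJ)/6-31G(d)//B3LYP-D3(BJ)/def2-SVP in the gas phase. The third functional gives a reaction energy of -46.9 kcal/mol in electronic energy between the separate, relaxed molecules of the two sides at M06-2X/6-31G(d)//B3LYP-D3(BJ)/def2-SVP in the gas phase. My notes carry on with a reaction energy of -37.3 kcal/mol in electronic energy between the separate, relaxed molecules of the two sides at ωB97X-D/6-311+G(d,p)//B3LYP-D3(BJ)/def2-SVP in the gas phase. The list closes with a reaction energy of -26.6 kcal/mol in electronic energy between the separate, relaxed molecules of the two sides at ωB97X-D/def2-TZVP//B3LYP-D3(BJ)/def2-SVP in the gas phase.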